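The question: how high is the barrier of the step `C[C@H:2]1[O:8][C:4](=O)[CH2:6][CH:3]=[C:5]1Br>>C/[CH:2]=[C:5](/Br)[CH:3]=[CH2:6].O=[C:4]=[O:8]`, and which number does that word stand for?

Two bonds have to break, C6-C4 and C2-O8. C6-C3 rises to a double bond, and so does C5-C2. O8-C4 rises to a double bond as well, and C3-C5 drops to a single bond. No bond forms between atoms that were apart. The drawn reactant has a six-membered ring. C2 carries the methyl group and C5 the bromine, and both groups stay on the four-carbon chain of the product. C4 already holds one oxygen by a double bond, so C4 leaves with O8 as carbon dioxide.

The step drawn here, read from left to right, is a retro-hetero-Diels-Alder loss of carbon dioxide from a 3,6-dihydro-2-pyranone to a diene.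

What remains open concerns the saddle point between these two ends. How high does it stand in the plainest count? How far does that figure move from one kind of energy to the next? How far does it move when the geometries stay fixed and the method changes? And what does a surrounding continuum do to it?

Unless something else is named, an energy here is an electronic energy at ωB97M-V/def2-TZVP on geometries from B3LYP-D3(BJ)/def2-SVP in the gas phase, and a barrier is counted from the reactant at its lowest located minimum. The calculation gives a barrier of 51.5 kcal/mol in electronic energy above the reactant at its lowest located minimum at ωB97M-V/def2-TZVP//B3LYP-D3(BJ)/def2-SVP in the gas phase.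

Now the kinds of energy. The step has a barrier of 48.8 kcal/mol in electronic energy with zero-point energy above the reactant at its lowest located minimum at ωB97M-V/def2-TZVP//B3LYP-D3(BJ)/def2-SVP in the gas phase. Next in line stands a barrier of 49.0 kcal/mol in enthalpy above the reactant at its lowest located minimum at ωB97M-V/def2-TZVP//B3LYP-D3(BJ)/def2-SVP in the gas phase. The ladder continues with a barrier of 48.8 kcal/mol in free energy (harmonic, 1 atm) above the reactant at its lowest located minimum at ωB97M-V/def2-TZVP//B3LYP-D3(BJ)/def2-SVP in the gas phase. With the low modes treated apart, the step has a barrier of 48.6 kcal/mol in free energy (low modes after Grimme, 1 atm) above the reactant at its lowest located minimum at ωB97M-V/def2-TZVP//B3LYP-D3(BJ)/def2-SVP in the gas phase.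

The standard state of a free energy for a dissolved species is the reference concentration at which that species is taken to be present.

On that footing stand a barrier of 48.8 kcal/mol in free energy (harmonic, 1 M) above the reactant at its lowest located minimum at ωB97M-V/def2-TZVP//B3LYP-D3(BJ)/def2-SVP in the gas phase and a barrier of 48.6 kcal/mol in free energy (low modes after Grimme, 1 M) above the reactant at its lowest located minimum at ωB97M-V/def2-TZVP//B3LYP-D3(BJ)/def2-SVP in the gas phase.

The same comparison exists for the method that produced the geometries. Going from electronic energy to free energy (low modes after Grimme, 1 atm) at B3LYP-D3(BJ)/def2-SVP in the gas phase lowers the barrier, counted from the reactant at its lowest located minimum, by 2.9 kcal/mol.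

Next the method changes while the structures stay as they are. The barrier in electronic energy above the reactant at its lowest located minimum in the gas phase, always with the saddle point and the minima on both sides as optimised at B3LYP-D3(BJ)/def2-SVP, comes to 45.1 kcal/mol at B3LYP-D3(BJ)/def2-SVP, 54.5 kcal/mol at M06-2X/6-31G(d), 52.8 kcal/mol at M06-2X/def2-TZVP, 52.9 kcal/mol at ωB97X-D/def2-SVP and 51.5 kcal/mol at ωB97M-V/def2-TZVP.

Each of these figures can also be read against the method of the geometries. Going from B3LYP-D3(BJ)/def2-SVP to M06-2X/6-31G(d)//B3LYP-D3(BJ)/def2-SVP, in electronic energy in the gas phase, raises the barrier, counted from the reactant at its lowest located minimum, by 9.4 kcal/mol. Likewise, going from B3LYP-D3(BJ)/def2-SVP to M06-2X/def2-TZVP//B3LYP-D3(BJ)/def2-SVP, in electronic energy in the gas phase, raises the barrier, counted from the reactant at its lowest located minimum, by 7.7 kcal/mol, and going from B3LYP-D3(BJ)/def2-SVP to ωB97X-D/def2-SVP//B3LYP-D3(BJ)/def2-SVP, in electronic energy in the gas phase, raises the barrier, counted from the reactant at its lowest located minimum, by 7.8 kcal/mol.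

Continuum models of a solvent come last, two for each of two solvents. Going from the gas phase to a conductor-like polarizable continuum model of acetonitrile at B3LYP-D3(BJ)/def2-SVP, in electronic energy, lowers the barrier, counted from the reactant at its lowest located minimum, by 2.2 kcal/mol, while going from the gas phase to the SMD (solvation model based on density) continuum model of acetonitrile at B3LYP-D3(BJ)/def2-SVP, in electronic energy, lowers the barrier, counted from the reactant at its lowest located minimum, by 1.9 kcal/mol. For the other solvent, going from the gas phase to a conductor-like polarizable continuum model of toluene at B3LYP-D3(BJ)/def2-SVP, in electronic energy, lowers the barrier, counted from the reactant at its lowest located minimum, by 1.1 kcal/mol, and going from the gas phase to the SMD (solvation model based on density) continuum model of toluene at B3LYP-D3(BJ)/def2-SVP, in electronic energy, moves the barrier, counted from the reactant at its lowest located minimum, by 0.8 kcal/mol, which counts as about the same.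

The step ends at the diene and carbon dioxide, with a reaction energy in electronic energy between the minima at the two ends of the path at B3LYP-D3(BJ)/def2-SVP in the gas phase that comes to 1.3 kcal/mol. For the same two ends the calculation also has a reaction energy in electronic energy between the minima at the two ends of the path at ωB97M-V/def2-TZVP//B3LYP-D3(BJ)/def2-SVP in the gas phase that comes to 2.0 kcal/mol.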